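Before any energy comes in, what do the drawings themselves settle? The reaction, as drawn for one member, is `Br[C:6]#[N+:1][O-:5].CC(C)OC(=O)[CH:4]=[CH2:3]>>CC(C)OC(=O)[C@H:4]1[C:6](Br)=[N:1][O:5][CH2:3]1`. In the small reactant `[O-:5][N+:1]#[C:6]Br`, a bromine atom sits on C6, and the chain runs on from C6 through N1 to O5. N1 carries the formal positive charge and O5 the formal negative one. In the other reactant, C4 carries the ester group and C3 is a bare methylene end.

Which bonds must change? Two bonds form, C6-C4 and O5-C3, and the reacting atoms close a ring of five atoms. C4-C3 drops to a single bond. C6 and N1 share a triple bond in the reactant as drawn and a double bond in the ring. The bromine atom stays on C6 and the ester group stays on C4.

What differs from one member to the next? Only the group on the ester oxygen, as the four partners show: the isopropyl ester `[CH2:3]=[CH:4]C(=O)OC(C)C`, the cyanomethyl ester `[CH2:3]=[CH:4]C(=O)OCC#N`, the benzyl ester `[CH2:3]=[CH:4]C(=O)OCc1ccccc1` and the allyl ester `C=CCOC(=O)[CH:4]=[CH2:3]`. Two atoms, the carbonyl carbon and the ester oxygen, stand between C4 and that group. The drawings sort the groups into two kinds. In three members a methylene carbon sits on the ester oxygen and carries something unsaturated: a cyano group, a phenyl ring or a carbon-carbon double bond. In the isopropyl member the carbon on that oxygen is saturated and carries two methyl groups.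

Can a change that stands so many atoms from C4 be ranked from the structures alone? The forecaster reasoned that the barrier depends mainly on how low the empty orbital of the alkene sits. It reasoned that an ester group pulling density out of the alkene would lower that orbital and with it the barrier. The forecaster expected that the cyanomethyl member would have the lowest barrier, because its cyano group should be the strongest withdrawing group here. The forecaster expected that the benzyl member would come next and the allyl member after it, since both groups should withdraw mildly and the benzyl group a little more so. The forecaster also thought that the phenyl ring would offer some dispersion contact with the approaching reactant. The isopropyl member was expected to have the highest barrier, because a branched saturated group should push density back toward the alkene.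

Any ranking needs a common yardstick: unless the sentence names something else, read every energy as electronic energy at ωB97M-V/def2-TZVP on geometries from B3LYP-D3(BJ)/def2-SVP in the gas phase and every barrier as measured from the separated molecules. The matter then comes down to four barriers. The blind forecast that the barriers would rise in the order the cyanomethyl member, the benzyl member, the allyl member and the isopropyl member does not hold: in rising order of the barrier in electronic energy above the separated molecules at ωB97M-V/def2-TZVP//B3LYP-D3(BJ)/def2-SVP in the gas phase: the benzyl member, 6.3 kcal/mol; the cyanomethyl member, 7.7 kcal/mol, and the isopropyl member, 8.3 kcal/mol, and the allyl member, 8.6 kcal/mol, about the same. The four members span a range of 2.3 kcal/mol between the lowest and the highest value of the barrier in electronic energy above the separated molecules at ωB97M-V/def2-TZVP//B3LYP-D3(BJ)/def2-SVP in the gas phase in the series.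

What else varies from member to member? Take one quantity at a time, starting at the far end of the path: how does the energy of the product side compare with that of the reactants? In rising order of the reaction energy in electronic energy between the separate, relaxed molecules of the two sides at ωB97M-V/def2-TZVP//B3LYP-D3(BJ)/def2-SVP in the gas phase: the benzyl member, -55.4 kcal/mol, and the isopropyl member, -54.7 kcal/mol, and the allyl member, -54.5 kcal/mol, about the same; the cyanomethyl member, -53.0 kcal/mol.

The next thing to ask is how far the new bonds have come at the saddle point, and that needs a convention of its own: bond orders are Wiberg bond orders in the IAO basis and charges are IAO charges, at B3LYP-D3(BJ)/def2-SVP. The transition state is early in all four members. The figures behind that statement come member by member. Here the two forming bonds have made 25% of their change in bond order on average at the transition state of the isopropyl member, and the two forming bonds have made 27% of their change in bond order on average at the transition state of the cyanomethyl member. Likewise, the two forming bonds have made 26% of their change in bond order on average at the transition state of the benzyl member, and the two forming bonds have made 25% of their change in bond order on average at the transition state of the allyl member.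

A mean of two bonds says nothing on whether the pair is even. Do C6-C4 and O5-C3 keep pace? At the transition state of the isopropyl member, O5-C3 and C6-C4 are about equally far along, and at the transition state of the cyanomethyl member, O5-C3 and C6-C4 are about equally far along. The other two members read alike: O5-C3 and C6-C4 are about equally far along at the transition state of the benzyl member, and O5-C3 and C6-C4 are about equally far along at the transition state of the allyl member.

How even is even, in one figure? The isopropyl member comes with a synchronicity of 0.98 at the transition state of the isopropyl member, and the cyanomethyl member with a synchronicity of 0.94 at the transition state of the cyanomethyl member. Beside these stand a synchronicity of 0.96 at the transition state of the benzyl member and a synchronicity of 0.98 at the transition state of the allyl member.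

One quantity remains: the charge on the two carbons of the former double bond. The saddle point of the isopropyl member has a charge of -0.21 e on C4 at the transition state of the isopropyl member and a charge of -0.21 e on C3. The cyanomethyl member has a charge of -0.22 e on C4 at the transition state of the cyanomethyl member and a charge of -0.20 e on C3. The benzyl member has a charge of -0.21 e on C4 at the transition state of the benzyl member and a charge of -0.21 e on C3. The allyl member has a charge of -0.21 e on C4 at the transition state of the allyl member and a charge of -0.21 e on C3.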